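Start with the groups, as you can read them off the drawing: in `C[C:6](=[O:9])[C:3](C1OCCO1)=[C:1]=[O:2]`, an acetyl group and a dioxolane ring sit on C3, next to the ketene carbon C1, and in `CO[C:10]#[CH:8]`, a methoxy group sits on the alkyne carbon C10, while the other alkyne carbon, C8, bears a hydrogen. The product is `CO[c:10]1[o:9][c:6](C)[c:3](C2OCCO2)[c:1](=[O:2])[cH:8]1`. As drawn, from left to right, this step is a [4+2] cycloaddition of an alpha-oxoketene with an alkyne to a 4H-pyran-4-one.

What exactly are you looking at on the left? The first molecule is a ketene: C1 is double-bonded to both C3 and O2. The acetyl carbon C6 is bonded to C3 and carries a methyl group and the ketone oxygen O9. Read along the chain and you have four atoms in a row, O9, C6, C3 and C1. The second molecule is a terminal alkyne with its methoxy group, and C10 and C8 are the other two atoms.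

What is new on the product side? Two bonds: O9-C10 forms, and C1-C8 forms. The six-membered ring contains O9, C6, C3, C1, C8 and C10.

And what is gone? No bond disappears outright, but three drawn multiple bonds lose a bond each. O9-C6 drops to a single bond, C3-C1 drops to a single bond, and C10-C8 goes from a triple to a double bond. C6-C3 rises to a double bond.

What sits at the reacting atoms in the product? C10 carries two oxygens, the ring oxygen O9 and the methoxy oxygen. C8 bears its hydrogen between C10 and the ring carbonyl carbon C1.

Reaction energies are differences between the separate, relaxed molecules of the two sides; the geometries come from B3LYP-D3(BJ)/def2-SVP and stay the same at both levels; the energies are electronic, in the gas phase. The reaction energy of this step is -76.6 kcal/mol at B3LYP-D3(BJ)/def2-SVP, -71.7 kcal/mol at ωB97M-V/def2-TZVP, a shift of +4.9 kcal/mol. For this class (277 counted steps), the median shift is +6.0 kcal/mol, with eight of ten between +4.5 kcal/mol and +7.2 kcal/mol; among those counted, this step lies inside that span. On a further step of the class, the class's rule gives that step's reaction energy at ωB97M-V/def2-TZVP as the one at B3LYP-D3(BJ)/def2-SVP plus 6.0 kcal/mol, allowing 1.5 kcal/mol (how far that span reaches from its median); such a margin covers the move from one level to the other and says nothing of the error left at the second. Worked on this step, -76.6 kcal/mol plus 6.0 kcal/mol makes -70.6 kcal/mol, where ωB97M-V/def2-TZVP gives -71.7 kcal/mol, a gap of 1.1 kcal/mol, inside the margin.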